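Student: If I read a barrier for this epoxidation in a paper, how does that number differ from one level of theory to another?

Tutor: Let us begin with the structures as drawn. The alkene is `COC[CH:2]=[CH2:10]`. Its reacting carbons are C2 and C10. C10 is the terminal methylene end, and C2 carries the methylene group that leads on to the methoxy oxygen. The peracid is `C[C:7](=[O:4])[O:8][OH:1]`. In it the carbon C7 bears a methyl group, the carbonyl oxygen O4 and the oxygen O8. O8 is joined to O1, and O1 holds the hydrogen H1.

Now compare with the products, `COC[C@H:2]1[CH2:10][O:1]1` and `C[C:7]([OH:4])=[O:8]`. O1 ends up in a three-membered ring of the epoxide, so C10-O1 forms and C2-O1 forms. O1 has to let go of its two old neighbours: O1-O8 breaks and O1-H1 breaks. The hydrogen is found on the former carbonyl oxygen, so H1-O4 forms. In the drawings C10-C2 drops to a single bond, C7-O4 drops to a single bond, and O8-C7 rises to a double bond. All of that happens in the same step, through one saddle point.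

The saddle point and the minima on both sides were optimised once, and every other level is a single point on those geometries. Before any energy, the convention: the level is B3LYP-D3(BJ)/def2-SVP in the gas phase and the energies are given in electronic energy, unless something else is named; a barrier is counted from the separated molecules.

How high is the barrier at the level of the geometries, and what do the other five levels give for the same structures? In the calculation, the barrier in electronic energy above the separated molecules in the gas phase, always with the saddle point and the minima on both sides as optimised at B3LYP-D3(BJ)/def2-SVP, comes to 12.0 kcal/mol at B3LYP-D3(BJ)/def2-SVP, 14.7 kcal/mol at B3LYP/6-31G(d), 10.2 kcal/mol at B3LYP-D3(BJ)/6-31G(d), 13.7 kcal/mol at B3LYP-D3(BJ)/def2-TZVP, 27.8 kcal/mol at M06-2X/def2-TZVP and 17.5 kcal/mol at PBE0-D3(BJ)/def2-TZVP.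

What does each change of level do against the geometry's own level? Take the levels one by one, starting with the one that has no dispersion term in its name: in electronic energy in the gas phase, the change from B3LYP-D3(BJ)/def2-SVP to B3LYP/6-31G(d)//B3LYP-D3(BJ)/def2-SVP raises the barrier, counted from the separated molecules, by 2.7 kcal/mol. With the dispersion term in the name and the same basis set, in electronic energy in the gas phase, the change from B3LYP-D3(BJ)/def2-SVP to B3LYP-D3(BJ)/6-31G(d)//B3LYP-D3(BJ)/def2-SVP lowers the barrier, counted from the separated molecules, by 1.8 kcal/mol. For the triple-zeta basis set under the same functional's name, in electronic energy in the gas phase, the change from B3LYP-D3(BJ)/def2-SVP to B3LYP-D3(BJ)/def2-TZVP//B3LYP-D3(BJ)/def2-SVP raises the barrier, counted from the separated molecules, by 1.8 kcal/mol. Two other functionals remain, both with that triple-zeta basis set. For one of them, in electronic energy in the gas phase, the change from B3LYP-D3(BJ)/def2-SVP to M06-2X/def2-TZVP//B3LYP-D3(BJ)/def2-SVP raises the barrier, counted from the separated molecules, by 15.8 kcal/mol. For the other, in electronic energy in the gas phase, the change from B3LYP-D3(BJ)/def2-SVP to PBE0-D3(BJ)/def2-TZVP//B3LYP-D3(BJ)/def2-SVP raises the barrier, counted from the separated molecules, by 5.5 kcal/mol. Outside that comparison, ωB97M-V/def2-TZVP, which benchmarks usually find more accurate, gives this step a barrier of 23.7 kcal/mol on the same geometries.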